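The forecaster thought at once of a cycloaddition in which a three-atom unit adds across a triple bond. The drawn structures allow that reading. The reaction is `CC(=O)[C:8]#[N+:2][O-:6].CC[C:9]#[CH:1]>>CC[c:9]1[o:6][n:2][c:8](C(C)=O)[cH:1]1`, and partner A is `CC(=O)[C:8]#[N+:2][O-:6]`, which bears N2, O6 and C8, and partner B is `[CH:1]#[C:9]CC`, which bears C1 and C9. In partner A the carbon C8 carries an acetyl group and is tied through N2 to the formally negative O6, with the formal positive charge on N2. In partner B the triple bond runs from C1, which bears a hydrogen, to C9, which bears an ethyl group. Two bonds form: C8-C1 is a new bond, and O6-C9 closes the ring. The product `CC[c:9]1[cH:1][c:8](C(C)=O)[n:2][o:6]1` is a ring of five atoms as drawn, with the ethyl group on C9 next to the ring oxygen and the acetyl group still on C8.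

The forecaster reasoned that the acetyl group would pull electron density out of partner A and make its carbon end the more electrophilic site. It reasoned that the ethyl group would push density toward the hydrogen-bearing end of the triple bond. The forecaster concluded that these two carbons should pair naturally, so that the carbon-carbon contact should be the tighter one at the saddle point and the oxygen-carbon contact should be the longer one. On the energy, the forecaster argued that the barrier should be set mainly by the cost of bending two linear partners toward the geometry of the ring, and that an electron-poor three-atom unit should bring this cost down. It thought that counting from the complex of the two partners would add something to the climb compared with counting from separated molecules. The forecaster judged that two new sigma bonds bought with two pi bonds should make the reaction strongly downhill. The transition state should therefore, the forecaster inferred, look like the reactants, with forming bonds still long.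

The geometry comes before any energy. At the saddle point the reacting atoms form a ring of five atoms, and the optimised structure has C8-C1 measuring 2.15 Å at the transition state. The forecast of 2.20 Å for C8-C1 is 0.05 Å longer than the calculated value and counts as a hit. The other closing contact of that ring is found as O6-C9 measuring 2.71 Å. On this second distance, the forecast of 2.35 Å for O6-C9 is 0.36 Å shorter than the calculated value. For scale, the finished ring has C8-C1 measuring 1.43 Å at the product end of the path and O6-C9 measuring 1.35 Å.

How the bonding is distributed at this geometry needs a definition: by bond order is meant the Wiberg bond order in the IAO basis, by charge the IAO charge, at B3LYP-D3(BJ)/def2-SVP. With that settled, C8-C1 has made 21% of its change in bond order at the transition state, and O6-C9 has made 11% of its change in bond order. The ring bonds that were already present in the two partners appear as C1-C9 with a bond order of 2.64, C8-N2 with a bond order of 2.05 and N2-O6 with a bond order of 1.47. On average the two forming bonds stand at 16% of their change in bond order. As to where on the path the saddle point lies, the blind forecast that the transition state would be early holds: this is an early transition state.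

The course of the path itself is also part of the computed picture: along the path the bonds change in one stage, and along the path C8-C1 changes before O6-C9.

The energies remain, and their convention has to be fixed beforehand: what follows is electronic energy at ωB97M-V/def2-TZVP on geometries from B3LYP-D3(BJ)/def2-SVP in the gas phase wherever nothing else is named, with each barrier counted from the complex of the two partners. Between the ends of the path the calculation finds a reaction energy of -85.8 kcal/mol in electronic energy between the minima at the two ends of the path at ωB97M-V/def2-TZVP//B3LYP-D3(BJ)/def2-SVP in the gas phase. The climb to the saddle point is a barrier in electronic energy above the complex of the two partners at ωB97M-V/def2-TZVP//B3LYP-D3(BJ)/def2-SVP in the gas phase that comes to 14.0 kcal/mol. The blind forecast of 12.5 kcal/mol for the barrier in electronic energy above the complex of the two partners at ωB97M-V/def2-TZVP//B3LYP-D3(BJ)/def2-SVP in the gas phase lies 1.5 kcal/mol under the calculated value and counts as a hit.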